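In `Br[C:9]([CH:7]=[CH2:2])=[CH2:4].O=[N+]([O-])c1ccc(C[CH:5]=[O:8])cc1>>O=[N+]([O-])c1ccc(C[C@@H:5]2[CH2:2][CH:7]=[C:9](Br)[CH2:4][O:8]2)cc1` the diene `[CH2:2]=[CH:7][C:9](=[CH2:4])Br` carries its bromine on C9, and the aldehyde `[O:8]=[CH:5]Cc1ccc([N+](=O)[O-])cc1` brings its carbonyl, C5 double-bonded to O8. Two bonds form, C2-C5 and C4-O8, and a ring of six atoms closes through O8. C2-C7, C9-C4 and C5-O8 each drop to a single bond, while C7-C9 rises to a double bond. The second member, `Br[C:9]([CH:7]=[CH2:2])=[CH2:4].CN(C)C(=O)C[CH:5]=[O:8]>>CN(C)C(=O)C[C@H:5]1[CH2:2][CH:7]=[C:9](Br)[CH2:4][O:8]1`, brings the same diene to the aldehyde `CN(C)C(=O)C[CH:5]=[O:8]`. Neither atom of the reacting carbonyl carries the varied group: C5 holds a hydrogen and a methylene in both members, and the group stands on that methylene. In the 4-nitrophenyl member the methylene bears a benzene ring with the nitro group at the opposite ring position; in the dimethylcarbamoyl member it bears a carbonyl carbon bonded to a nitrogen with two methyl groups.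

The forecaster reasoned that the filled orbital of the diene would meet the empty orbital of the carbonyl, and that anything pulling electron density out of C5 would lower the barrier. From the structures one would expect the dimethylcarbamoyl carbonyl to pull on C5 directly across its single methylene. The forecaster argued that the effect of the nitro group would arrive weakly at C5 through the ring and the methylene. The forecaster concluded that the dimethylcarbamoyl member would have the lower barrier, and it guessed a definite size for the gap. Here the level is ωB97M-V/def2-TZVP//B3LYP-D3(BJ)/def2-SVP in the gas phase, energies are told in electronic energy and a barrier is measured from the separated molecules, save where something else is named. The blind forecast that the dimethylcarbamoyl member would have the lower barrier does not hold: the barrier in electronic energy above the separated molecules at ωB97M-V/def2-TZVP//B3LYP-D3(BJ)/def2-SVP in the gas phase for the dimethylcarbamoyl member, 25.3 kcal/mol, is higher than that for the 4-nitrophenyl member, 23.8 kcal/mol. On the size of the gap, the blind forecast of 1.5 kcal/mol for the gap by which the dimethylcarbamoyl member would lie below the other, both barriers taken in electronic energy above the separated molecules at ωB97M-V/def2-TZVP//B3LYP-D3(BJ)/def2-SVP in the gas phase, came out 3.0 kcal/mol too large. Between the two members, the barrier in electronic energy above the separated molecules at ωB97M-V/def2-TZVP//B3LYP-D3(BJ)/def2-SVP in the gas phase of the 4-nitrophenyl member lies 1.5 kcal/mol below that of the dimethylcarbamoyl member.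

By bond order is meant the Wiberg bond order in the IAO basis, by charge the IAO charge, at B3LYP-D3(BJ)/def2-SVP. How far have C2-C5 and C4-O8 come in the endo transition state of each member, what charge stands on C2, C4, C5 and O8, and how evenly do the bonds change? The two members are about the same in the mean share of their change in bond order that the two forming bonds have made, the charge on C2, the charge on C4, the charge on C5, the charge on O8 and the synchronicity, all at the transition state. As for the position along the path, the transition state is central in both members. The step ends at the ring product, `O=[N+]([O-])c1ccc(C[C@@H]2CC=C(Br)CO2)cc1` for the 4-nitrophenyl member and `CN(C)C(=O)C[C@H]1CC=C(Br)CO1` for the dimethylcarbamoyl member. The reaction energy in electronic energy between the separate, relaxed molecules of the two sides at ωB97M-V/def2-TZVP//B3LYP-D3(BJ)/def2-SVP in the gas phase for the dimethylcarbamoyl member, -29.5 kcal/mol, and that for the 4-nitrophenyl member, -30.4 kcal/mol, are about the same. For the second pair of barriers, the barrier in electronic energy above the separated molecules at B3LYP-D3(BJ)/def2-SVP in the gas phase for the dimethylcarbamoyl member, 19.7 kcal/mol, is higher than that for the 4-nitrophenyl member, 16.8 kcal/mol.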